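I start with what is drawn. One molecule is `C[C:5](=[CH2:2])[CH:7]=[O:8]`. C5 carries a methyl group, a terminal methylene C2 and the aldehyde carbon C7, which is double-bonded to O8. The four atoms C2, C5, C7 and O8 make a chain of alternating double and single bonds. The other molecule is `C1C[CH:6]=[CH:3]O1`, a five-membered ring with one oxygen. Its double bond is C3-C6. C3 sits next to the ring oxygen. C6 sits next to a ring methylene.

Now the product, `C[C:5]1=[CH:7][O:8][C@@H:6]2CCO[C@@H:3]2[CH2:2]1`. I compare it atom by atom with the two starting molecules. C2-C3 forms. O8-C6 forms. That makes two new bonds, one between carbons and one from oxygen to carbon. C2-C5 drops to a single bond. C7-O8 drops to a single bond. C3-C6 drops to a single bond. C5-C7 rises to a double bond. The five-membered ring stays intact and shares C3 and C6 with the newly closed ring.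

At the saddle point the reacting atoms form a ring of six atoms, and the shape is endo. The saddle point and the minima on both sides were optimised at B3LYP-D3(BJ)/def2-SVP, in the gas phase. Every other level is a single point on those structures.

What do I want to know? How high is the barrier at each level? How much energy does the step release at each level? By how much does each level shift the barrier against the geometry's own level?

I fix the convention before any energy: barriers are counted from the separated molecules; unless something else is named they are given in electronic energy, in the gas phase, at B3LYP-D3(BJ)/def2-SVP.

The barriers come next, level by level: keeping the structures of the saddle point and of the minima on both sides as B3LYP-D3(BJ)/def2-SVP gave them, the barrier in electronic energy above the separated molecules in the gas phase is 21.2 kcal/mol at B3LYP-D3(BJ)/def2-SVP, 20.7 kcal/mol at B3LYP-D3(BJ)/6-31G(d), 29.1 kcal/mol at ωB97M-V/def2-TZVP and 25.6 kcal/mol at ωB97X-D/def2-SVP.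

I turn to the reaction energies. For the geometry's own level I note a reaction energy in electronic energy between the separate, relaxed molecules of the two sides at B3LYP-D3(BJ)/def2-SVP in the gas phase that comes to -29.1 kcal/mol. With the other basis set on the same functional comes a reaction energy in electronic energy between the separate, relaxed molecules of the two sides at B3LYP-D3(BJ)/6-31G(d)//B3LYP-D3(BJ)/def2-SVP in the gas phase that comes to -28.6 kcal/mol. The next single point yields a reaction energy in electronic energy between the separate, relaxed molecules of the two sides at ωB97M-V/def2-TZVP//B3LYP-D3(BJ)/def2-SVP in the gas phase that comes to -28.6 kcal/mol. The remaining one has a reaction energy in electronic energy between the separate, relaxed molecules of the two sides at ωB97X-D/def2-SVP//B3LYP-D3(BJ)/def2-SVP in the gas phase that comes to -33.8 kcal/mol.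

Now the shifts of the barrier, in the same order of levels. In electronic energy in the gas phase, the change from B3LYP-D3(BJ)/def2-SVP to B3LYP-D3(BJ)/6-31G(d)//B3LYP-D3(BJ)/def2-SVP moves the barrier, counted from the separated molecules, by 0.5 kcal/mol, which counts as about the same. In electronic energy in the gas phase, the change from B3LYP-D3(BJ)/def2-SVP to ωB97M-V/def2-TZVP//B3LYP-D3(BJ)/def2-SVP raises the barrier, counted from the separated molecules, by 7.9 kcal/mol. In electronic energy in the gas phase, the change from B3LYP-D3(BJ)/def2-SVP to ωB97X-D/def2-SVP//B3LYP-D3(BJ)/def2-SVP raises the barrier, counted from the separated molecules, by 4.4 kcal/mol.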